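A: Faced with `c1([C@@H]2C(=C(c3ccccc3)OC(=C2[C:5]#[CH:8])N)C(=O)OCC)sc(Cl)cc1.c1c(OC)ccc([N:3]=[N+:2]=[N-:1])c1>>c1c(OC)ccc(c1)-[n:3]1[c:5](C2[C@@H](C(=C(c3ccccc3)OC=2N)C(=O)OCC)c2sc(Cl)cc2)[cH:8][n:1][n:2]1`, the forecaster thought of distortion. It reasoned that the azide would have to bend away from linearity and that the alkyne would have to bend at both carbons, and it thought early bonding would repay only part of that cost. The forecaster was shown the structures, the changing bonds, the method and the questions, but no number.

B: The reaction is a cycloaddition of an azide to a terminal alkyne that gives the 1,5-triazole. What did it make of the electronic side?

A: The forecaster judged the match to be poor. It reasoned that the amino group and the ring oxygen would push electron density toward the alkyne and that the methoxy-bearing aryl azide would be electron-rich too. The forecaster expected neither partner to act as a strong acceptor and expected no large orbital stabilisation. It thought the conjugated vinyl substituent might help slightly by delocalising charge.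

B: And the surroundings of the reacting carbons?

A: The forecaster pictured C5 as the awkward site. It reasoned that the neighbouring ring carbon bearing the chlorothiophene group would stand close to C5 and that the aryl group on N3 would have to approach there.

B: What of the two partners before they react?

A: The forecaster assumed that the large partners should stick together beforehand, and it reasoned that the lost attraction would be added to the barrier. It concluded with a single value for that barrier.

B: And the two forming bonds?

A: The forecaster expected C8-N1 to be the shorter forming bond, since C8 would be the less hindered carbon. It expected C5-N3 to be the longer, since that bond would join a substituted nitrogen to a substituted carbon.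

B: What comes out for the height?

A: The source of the energies and structures is OrbMol v2, which is a neural network potential. The potential imitates ωB97M-V with def2-TZVPD. A small network taught on related steps at the potential's target DFT level corrected geometries and energies alike. Barriers count from the partners' complex, in gas-phase electronic energy. The computation gives an activation barrier of 25.6 kcal/mol. The blind forecast of 24.0 kcal/mol for the barrier lies 1.6 kcal/mol under the calculated value. The barrier starts from one conformer and arrangement of the partners, and a lower one may exist.

B: And for the step as a whole?

A: The step carries a -60.3 kcal/mol reaction energy, from one end of the path to the other. GFN2-xTB provided the Wiberg bond orders and the charges.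

B: How far have the existing bonds changed at the saddle point?

A: The computed structure shows C8-C5 with a bond order of 2.48 at the saddle, N3-N2 with a bond order of 1.44 and N2-N1 with a bond order of 2.04.

B: And the new bonds in that same structure?

A: There the computation finds C8-N1 with a bond order of 0.34 and C5-N3 with a bond order of 0.19.

B: What are their lengths in the product?

A: The product has a C8-N1 distance of 1.36 Å in the path's last minimum and a C5-N3 distance of 1.36 Å at the end of the path.

B: And at the transition state?

A: The optimised structure shows C8-N1 at 2.05 Å at the saddle point. The guess of 2.05 Å for C8-N1 is exactly the calculated value. Beside it stands a C5-N3 distance of 2.23 Å at the saddle point. The forecast of 2.25 Å for C5-N3 is 0.02 Å longer than the calculated value.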